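Which bonds does this step make, between which atoms, and what stands at those atoms? One reactant, `C1C[N+:8]([O-:5])=[CH:6]C1`, is a five-membered ring of N8, C6 and three methylene groups; C6 carries one hydrogen and is double-bonded to N8, N8 carries the formal positive charge, and O5, bonded to N8 alone, carries the formal negative charge. The other reactant, `CS(=O)(=O)[C:9]#[N:7]`, is methanesulfonyl cyanide: C9 carries the methylsulfonyl group and is triple-bonded to N7, which has no other substituent. The product side is one molecule, `CS(=O)(=O)[C:9]1=[N:7][C@@H:6]2CCC[N:8]2[O:5]1`. The step drawn here, read from left to right, is a 1,3-dipolar cycloaddition of a nitrone to a nitrile. The new bonds are C6-N7 and O5-C9, and no bond breaks as drawn. C6-N8 drops to a single bond. N7-C9 is a double bond on the product side. The product is bicyclic: a new five-membered ring of O5, C9, N7, C6 and N8 shares C6-N8 with the pyrroline-derived ring of five atoms. C6 is a stereocentre in the product, drawn as one configuration, and bears a hydrogen, N7, N8 and a ring methylene. C9 is bonded to O5, N7 and the sulfur of the methylsulfonyl group. The product has no formal charge on N8 or O5. Each reaction energy is taken between the separate, relaxed molecules of the two sides; the comparison is of electronic energies in the gas phase; the geometries come from B3LYP-D3(BJ)/def2-SVP and stay the same at both levels. This step's reaction energy is -34.1 kcal/mol at B3LYP-D3(BJ)/def2-SVP and -26.8 kcal/mol at B3LYP-D3(BJ)/def2-TZVP, a shift of +7.3 kcal/mol. Over 67 counted steps of this class, the median shift is +7.3 kcal/mol, with eight of ten between +6.0 kcal/mol and +8.2 kcal/mol; this step is among those counted and lies inside that span. As to a further step of the class, the class's rule gives that step's reaction energy at B3LYP-D3(BJ)/def2-TZVP as the one at B3LYP-D3(BJ)/def2-SVP plus 7.3 kcal/mol, usually to within 1.3 kcal/mol (how far that span reaches from its median); such a margin covers the move from one level to the other and says nothing of the error left at the second. Worked on this step, -34.1 kcal/mol plus 7.3 kcal/mol makes -26.8 kcal/mol: the value at B3LYP-D3(BJ)/def2-TZVP, to the tenth.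

How often such an estimate holds was counted on some computed cases of the class; for further cases it may hold less often.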